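Start at the reactant end of the path, where every bond stands as drawn, and trust only the drawing: `C/[N+:7]([CH2-:6])=[CH:8]/[C:4](C)=O.C/[CH:5]=[CH:2]\C(F)(F)F>>C[N:7]1[CH2:6][C@H:2](C(F)(F)F)[C@H:5](C)[C@@H:8]1[C:4](C)=O`. The step drawn here, read from left to right, is a 1,3-dipolar cycloaddition of an azomethine ylide to an alkene.

On the left lie two separate molecules. In `[CH2-:6]/[N+:7](C)=[CH:8]\[C:4](C)=O` the nitrogen N7 bears the positive charge and carries a methyl group. The methylene end C6, with the formal negative charge, is bonded to N7, and N7 is doubly bonded to C8, which holds the carbonyl carbon C4. In `C/[CH:5]=[CH:2]\C(F)(F)F` the double bond C5-C2 has a methyl group on C5 and a trifluoromethyl group on C2.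

The labels tell which atoms must meet: C8-C5 forms, C6-C2 forms, and C5-C2 and N7-C8 each drop to a single bond. The drawn product holds a five-membered ring with one nitrogen in it and has no formal charges left. It carries stereocentres at C2, C5 and C8, while C8 keeps the carbonyl carbon C4 and N7 keeps its methyl group. The drawing fixes all of this and nothing else: it holds no energy and no distance.

Two conventions need fixing. Unless something else is named, barriers are counted from the complex of the two partners and given in electronic energy, in the gas phase, at B3LYP-D3(BJ)/def2-SVP. Also, the bond orders are of Wiberg's kind, in the IAO basis.

Where along the path does the transition state lie? The transition state comes at 44% of the stretch of the path in which the bonds change. How far have the bond changes come there? Judged by how far the bond changes have come at the transition state, 31% on average (under 40% early, over 60% late), the transition state is early; the per cent of the stretch says where it lies on the way, which is another measure. The path has a single stage. The transition state in the calculation has the exo shape, and in it the carbonyl group at C4 is s-cis to the reacting double bond N7-C8.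

How high is that transition state? The calculation gives a 7.9 kcal/mol barrier at B3LYP-D3(BJ)/def2-SVP in the gas phase, in electronic energy, above the complex of the two partners. Beside it stands a 10.5 kcal/mol barrier at ωB97M-V/def2-TZVP//B3LYP-D3(BJ)/def2-SVP in the gas phase, in electronic energy, above the complex of the two partners.

How far apart do C8 and C5 stand on the descent, and C6 and C2? At 50% of the stretch of the path in which the bonds change, the electronic energy at B3LYP-D3(BJ)/def2-SVP in the gas phase is 7.6 kcal/mol above the complex of the two partners, with C8-C5 at 2.52 Å (bond order 0.31), C6-C2 at 2.09 Å (0.47).

A sceptic checks the same atoms again. What separates C8 from C5, and C6 from C2, towards the close of the stretch? At 99% of that stretch the energy is -27.2 kcal/mol, with C8-C5 at 1.76 Å (bond order 0.86), C6-C2 at 1.57 Å (0.95).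

From the point at 99% of that stretch the energy has 9.7 kcal/mol yet to fall to the minimum at the product end of the path. The computed step has a -36.9 kcal/mol reaction energy at B3LYP-D3(BJ)/def2-SVP in the gas phase, in electronic energy, between the minima at the two ends of the path. B3LYP-D3(BJ)/def2-SVP puts this step's reaction energy too high: on the same geometries ωB97M-V/def2-TZVP gives -45.0 kcal/mol.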